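The forecaster could see the structures of the two ketene molecules and which bonds change; it could see no number from the calculation, neither an energy nor a length. The step is drawn as `O=[C:5]=[CH:4]C(F)(F)F.FC(F)(F)C=[C:7]=[O:3]>>O=[C:5]1[C@@H:4](C(F)(F)F)/[C:7](=C/C(F)(F)F)[O:3]1`. The step drawn here, read from left to right, is a [2+2] cycloaddition of two ketenes to a 4-alkylidene beta-lactone (the diketene type). Partner A is `O=C=CC(F)(F)F`, which bears C4 and C5, and partner B is `O=C=CC(F)(F)F`, which bears O3 and C7.

Both partners are the same molecule. In partner A the trifluoromethyl group stands on C4, and C5 is the central carbon of the ketene. In partner B the group stands on the carbon next to C7, and C7 is the central carbon, double-bonded to O3. Two bonds form, C4-C7 and C5-O3. C4-C5 drops to a single bond, and C7-O3 drops to a single bond. The product is drawn with a four-membered ring. C5 keeps its carbonyl oxygen, and C7 keeps its double bond to the neighbouring carbon.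

A chemist looking at that drawing would start with the reactive sites. The forecaster reasoned that C4 would act as the nucleophilic end of partner A and C7 as the most electrophilic site of partner B. The forecaster reasoned that the trifluoromethyl group on partner B should make C7 more electrophilic, while the one on C4 should drain electron density from the attacking carbon. The forecaster judged that these two effects would roughly cancel. The forecaster also reasoned that fluorinated ketenes would resist bending and that the barrier would sit somewhat above the one for the parent ketene. The forecaster expected C4-C7 to be the shorter of the two new contacts at the transition state, with C5-O3 staying considerably longer. C5 was mistakenly thought to become electrophilic only once charge had built on the O3 side; as the central carbon of a ketene, it is electrophilic from the start. The forecaster pictured one bond well formed and the other just beginning, and it expected a central transition state.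

Now the energies. Barriers are counted from the separated molecules; unless something else is named they are given in electronic energy, in the gas phase, at ωB97M-V/def2-TZVP//B3LYP-D3(BJ)/def2-SVP. Across the whole step the calculation gives a reaction energy of -24.2 kcal/mol in electronic energy between the separate, relaxed molecules of the two sides at ωB97M-V/def2-TZVP//B3LYP-D3(BJ)/def2-SVP in the gas phase. The cost of reaching the saddle point splits between the two partners: the 11.6 kcal/mol of electronic energy to distort partner A, the 22.8 kcal/mol of electronic energy to distort partner B and the electronic interaction energy of -11.8 kcal/mol between them add up to the barrier of 22.6 kcal/mol in electronic energy above the separated molecules at B3LYP-D3(BJ)/def2-SVP in the gas phase. With the saddle point and the minima on both sides kept as optimised at B3LYP-D3(BJ)/def2-SVP, the barrier in electronic energy above the separated molecules in the gas phase comes to 22.6 kcal/mol at B3LYP-D3(BJ)/def2-SVP, 25.2 kcal/mol at M06-2X/6-311+G(d,p), 25.8 kcal/mol at M06-2X/def2-TZVP, 25.1 kcal/mol at ωB97X-D/6-311+G(d,p) and 24.3 kcal/mol at ωB97M-V/def2-TZVP. The blind forecast of 29.0 kcal/mol for the barrier in electronic energy above the separated molecules at ωB97M-V/def2-TZVP//B3LYP-D3(BJ)/def2-SVP in the gas phase lies 4.7 kcal/mol over the calculated value.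

Next, the geometry of the saddle point, a true one with a single imaginary frequency of 477i cm-1. The optimised structure has a C4-C7 distance of 1.78 Å at the transition state. The forecast of 1.95 Å for C4-C7 is 0.17 Å longer than the calculated value. The path ends with a C4-C7 distance of 1.51 Å at the product end of the path.

The carbon-oxygen contact is the other distance to check, and here the same structure has a C5-O3 distance of 2.31 Å at the transition state. The forecast of 2.30 Å for C5-O3 is 0.01 Å shorter than the calculated value and counts as a hit. The path ends with a C5-O3 distance of 1.39 Å at the product end of the path.

Distances alone leave open how much bonding is there. Bond orders are Wiberg bond orders in the IAO basis and charges are IAO charges, at B3LYP-D3(BJ)/def2-SVP. The saddle point carries a C4-C7 bond order of 0.59 at the transition state and a C5-O3 bond order of 0.15. For the two old double bonds the same structure has a C4-C5 bond order of 1.23 and a C7-O3 bond order of 1.54. C4-C7 stands at 59% of its change in bond order, and C5-O3 stands at 15% of its change in bond order. The two forming bonds have made 37% of their change in bond order on average. The blind forecast that the transition state would be central does not hold: this is an early transition state.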